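The drawing `[H]/[N:4]=[C:2](/[CH:8]=[C:6]=[O:3])[CH:9]=C>>C=[CH:9][C:6](=[O:3])[CH:8]=[C:2]=[NH:4]` puts three groups on C2: the imine nitrogen N4, a vinyl group attached through C9, and a ketene unit attached through C8. The steps classed with this one are steps that start from one molecule, taken from two public data sets and computed anew; they share one pattern of bonds with it: a carbon-carbon bond forms, a carbon-carbon bond breaks, a carbon-carbon single bond becomes a double bond and a carbon-carbon double bond becomes a single bond. For the class it counts which bonds change and which of them share an atom, nothing else in the molecule; no member has more than 10 non-hydrogen atoms.

The reactant is an imine whose carbon C2 carries no hydrogen, and N4 bears a single hydrogen. C9 is the inner carbon of the vinyl group, with one hydrogen and a double bond to a terminal methylene. C8 bears one hydrogen and is doubly bonded to C6, the ketene carbon, whose other partner is O3. The new bond C9-C6 forms, and C2-C9 breaks. C2-C8 rises to a double bond, and C8-C6 drops to a single bond. At the saddle point C2, C8, C6 and C9 form a ring of four atoms, with N4 and O3 outside it. The product is a ketenimine: C2 now bears just C8 and N4, and C6 is a ketone carbon carrying the vinyl group through C9, with O3 and C8 as its other partners.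

In this class one molecule passes through the saddle point; level, geometries and harmonic frequencies: B3LYP-D3(BJ)/def2-SVP, gas phase; both barriers count from the minimum at the reactant end of the path. To the electronic barrier is added the change in zero-point energy, the energy that a molecule's vibrations keep even at absolute zero. This step's barrier goes from 47.3 kcal/mol in electronic energy to 45.3 kcal/mol with zero-point energy: by -2.0 kcal/mol. The class is counted over 812 steps: their median correction is -2.6 kcal/mol, and four in five of them fall between -3.5 kcal/mol and -1.4 kcal/mol; the step told here lies inside that range. For a further step of the class: its electronic barrier less 2.6 kcal/mol, margin 1.2 kcal/mol: enough in at least four of five counted steps. On this step the rule predicts 44.7 kcal/mol, the calculation finds 45.3 kcal/mol, 0.6 kcal/mol away, inside the margin.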